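Question: how high is the barrier of the step `COC(=O)C[N:4]=[N+:8]=[N-:3].NC(=O)[CH:6]=[CH2:7]>>COC(=O)C[N:4]1[N:8]=[N:3][C@@H:6](C(N)=O)[CH2:7]1`, and how does its number depend on what is counted?

On the azide, N4 carries a methylene group that links it to the ester group, and N8 stands between N4 and the terminal N3. On the alkene, C6 bears the amide group and C7 is the unsubstituted methylene end. The drawn product `COC(=O)C[N:4]1[CH2:7][C@H:6](C(N)=O)[N:3]=[N:8]1` has a ring of five atoms, N4, N8, N3, C6 and C7. N4-C7 forms and N3-C6 forms, while N4-N8 drops to a single bond and C7-C6 drops to a single bond.

The step drawn here, read from left to right, is a 1,3-dipolar cycloaddition of an azide to an alkene.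

The forecaster reasoned that the azide must bend out of its linear shape and that both partners must give up conjugation. It thought the amide should make the alkene a reasonable partner for the terminal nitrogen of the azide. The forecaster expected a slow step. The forecaster reasoned that two pi bonds become two sigma bonds and that the step should be strongly exothermic.

A number for the climb needs a convention. Energies are given in electronic energy at ωB97M-V/def2-TZVP//B3LYP-D3(BJ)/def2-SVP in the gas phase and a barrier is counted from the separated molecules, unless something else is named. The calculation gives a barrier of 13.1 kcal/mol at ωB97M-V/def2-TZVP//B3LYP-D3(BJ)/def2-SVP in the gas phase, in electronic energy, above the separated molecules. The blind forecast of 20.0 kcal/mol for the barrier in electronic energy above the separated molecules at ωB97M-V/def2-TZVP//B3LYP-D3(BJ)/def2-SVP in the gas phase proved 6.9 kcal/mol too high.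

Now the kinds of energy. Zero-point energy comes first, with a barrier of 14.9 kcal/mol at ωB97M-V/def2-TZVP//B3LYP-D3(BJ)/def2-SVP in the gas phase, in electronic energy with zero-point energy, above the separated molecules. Enthalpy is next, and the step has a barrier of 14.1 kcal/mol at ωB97M-V/def2-TZVP//B3LYP-D3(BJ)/def2-SVP in the gas phase, in enthalpy, above the separated molecules.

The free energy of activation is the difference in Gibbs free energy between the transition state and the starting molecules at a given temperature and standard state, the quantity that enters the rate of the step. This kind of energy appears as a barrier of 28.4 kcal/mol at ωB97M-V/def2-TZVP//B3LYP-D3(BJ)/def2-SVP in the gas phase, in free energy (harmonic, 1 atm), above the separated molecules. The treatment of the low modes leads to a barrier of 29.0 kcal/mol at ωB97M-V/def2-TZVP//B3LYP-D3(BJ)/def2-SVP in the gas phase, in free energy (low modes after Grimme, 1 atm), above the separated molecules. The change of standard state leads to a barrier of 26.5 kcal/mol at ωB97M-V/def2-TZVP//B3LYP-D3(BJ)/def2-SVP in the gas phase, in free energy (harmonic, 1 M), above the separated molecules. With both changes, the step has a barrier of 27.1 kcal/mol at ωB97M-V/def2-TZVP//B3LYP-D3(BJ)/def2-SVP in the gas phase, in free energy (low modes after Grimme, 1 M), above the separated molecules.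

Then the level of theory, on the same geometries. With the saddle point and the minima on both sides kept as optimised at B3LYP-D3(BJ)/def2-SVP, the barrier in electronic energy above the separated molecules in the gas phase comes to 5.8 kcal/mol at B3LYP-D3(BJ)/def2-SVP, 10.0 kcal/mol at M06-2X/6-31G(d), 10.4 kcal/mol at ωB97X-D/def2-SVP, 15.7 kcal/mol at ωB97X-D/def2-TZVP and 13.1 kcal/mol at ωB97M-V/def2-TZVP. Taking the levels in turn, in electronic energy in the gas phase, the change from B3LYP-D3(BJ)/def2-SVP to M06-2X/6-31G(d)//B3LYP-D3(BJ)/def2-SVP raises the barrier, counted from the separated molecules, by 4.2 kcal/mol. Likewise, in electronic energy in the gas phase, the change from B3LYP-D3(BJ)/def2-SVP to ωB97X-D/def2-SVP//B3LYP-D3(BJ)/def2-SVP raises the barrier, counted from the separated molecules, by 4.6 kcal/mol. Again, in electronic energy in the gas phase, the change from B3LYP-D3(BJ)/def2-SVP to ωB97X-D/def2-TZVP//B3LYP-D3(BJ)/def2-SVP raises the barrier, counted from the separated molecules, by 9.9 kcal/mol.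

Solvent models close this survey. At B3LYP-D3(BJ)/def2-SVP, in electronic energy, a conductor-like polarizable continuum model of acetonitrile in place of the gas phase raises the barrier, counted from the separated molecules, by 4.1 kcal/mol. With the other model of that solvent, at B3LYP-D3(BJ)/def2-SVP, in electronic energy, the SMD (solvation model based on density) continuum model of acetonitrile in place of the gas phase raises the barrier, counted from the separated molecules, by 2.8 kcal/mol. For the second solvent, at B3LYP-D3(BJ)/def2-SVP, in electronic energy, a conductor-like polarizable continuum model of toluene in place of the gas phase raises the barrier, counted from the separated molecules, by 2.3 kcal/mol.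

What remains is where the step leads. The path shows a -24.3 kcal/mol reaction energy at B3LYP-D3(BJ)/def2-SVP in the gas phase, in electronic energy, between the minima at the two ends of the path. The same path has a -29.0 kcal/mol reaction energy at ωB97M-V/def2-TZVP//B3LYP-D3(BJ)/def2-SVP in the gas phase, in electronic energy, between the minima at the two ends of the path. The separate molecules give a -34.2 kcal/mol reaction energy at ωB97M-V/def2-TZVP//B3LYP-D3(BJ)/def2-SVP in the gas phase, in electronic energy, between the separate, relaxed molecules of the two sides. The blind forecast of -31.0 kcal/mol for the reaction energy in electronic energy between the separate, relaxed molecules of the two sides at ωB97M-V/def2-TZVP//B3LYP-D3(BJ)/def2-SVP in the gas phase proved 3.2 kcal/mol too high.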